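`CCC[Se:1]C.C[C:9](=[O:8])[O:6][OH:7]`

Se1-O7, H7-O8, O7-H7 and O7-O6 are the bonds to make and break in `CCC[Se:1]C.C[C:9](=[O:8])[O:6][OH:7]>>CCC[Se@:1](C)=[O:7].C[C:9]([OH:8])=[O:6]`. The step drawn here, read from left to right, is an oxidation of a selenide to the selenoxide by a peracid.

On the left stand two molecules. The selenide `CCC[Se:1]C` has Se1 between a methyl group and a straight propyl chain. The peracid `C[C:9](=[O:8])[O:6][OH:7]` is peracetic acid: C9 carries a methyl group, a double bond to O8 and a single bond to O6, and O6 is joined to O7, which bears H7. On the right stand the selenoxide `CCC[Se@:1](C)=[O:7]` and acetic acid `C[C:9]([OH:8])=[O:6]`. Se1-O7 forms and is drawn as a double bond, which gives Se1 three neighbours and a stereo mark in the drawing. O7-O6 breaks, and O7 passes from O6 to Se1. O7-H7 breaks as well, and H7 passes from O7 to O8, where H7-O8 forms. At C9 the drawing swaps the roles of its two oxygens: O6-C9 rises to a double bond, and C9-O8 drops to a single bond.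

Electronic energies in the gas phase are used throughout; one set of geometries, optimised at B3LYP-D3(BJ)/def2-SVP, serves both levels; reaction energies are differences between the separate, relaxed molecules of the two sides. For this step the calculation gives a reaction energy of -23.4 kcal/mol at B3LYP/def2-SVP and of -24.3 kcal/mol at B3LYP-D3(BJ)/def2-SVP, a shift of -0.9 kcal/mol. In this class, with 47 steps counted, the median shift is -1.1 kcal/mol, with eight of ten between -1.8 kcal/mol and -0.9 kcal/mol; this step, not one of those counted, lies at the upper end of that span. On a further step of the class, the reaction energy at B3LYP-D3(BJ)/def2-SVP is estimated as the one at B3LYP/def2-SVP less 1.1 kcal/mol; 0.7 kcal/mol is the margin, as far as that span reaches from the median; it is the shift's spread that the margin measures: how near either level comes to the true value is another matter; in this class the margin exceeds half of the median shift (0.7 kcal/mol against 1.1 kcal/mol): eight of ten counted steps shift the same way, by anything from -1.8 kcal/mol to -0.9 kcal/mol, so the rule gives the direction rather than the size. For this step the rule yields -23.4 kcal/mol less 1.1 kcal/mol, that is -24.5 kcal/mol; the calculation at B3LYP-D3(BJ)/def2-SVP has -24.3 kcal/mol; the difference, 0.2 kcal/mol, is inside the margin; without the median shift the two values lie 0.9 kcal/mol apart.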